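`CC(=O)[CH:3]=[N+:1]=[N-:6].COC[C:8](C)=[CH2:9]`

The bonds change within a ring of five atoms: C3, N1 and N6 of the diazo compound `CC(=O)[CH:3]=[N+:1]=[N-:6]` and C8 and C9 of the alkene `COC[C:8](C)=[CH2:9]`. In the diazo compound C3 carries a hydrogen and the acetyl group and is drawn with a double bond to N1, which bears the formal positive charge; N6, at the end of the chain, bears the formal negative charge. In the alkene C8 carries a methyl group and the methoxymethyl group, while C9 is a plain methylene end. The product `COC[C@@:8]1(C)[C@@H:3](C(C)=O)[N:1]=[N:6][CH2:9]1` is a five-membered ring with two adjacent nitrogen atoms. Two bonds form: C3-C8 is a new bond between the two substituted carbon atoms, and N6-C9 is a new bond between the terminal nitrogen and the methylene end. Within the partners, C3-N1 drops to a single bond and C8-C9 drops to a single bond. The product keeps a double bond between N1 and N6, and both C3 and C8 become stereocentres. In the transition state the carbonyl of the acetyl group is s-trans to the reacting C3-N1 double bond.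

Three things are open. How many stages does the path have? Where on it does the transition state lie, and how high? How far has each of the two new bonds come at that place?

Two conventions are needed to follow the path: charges are IAO charges and bond orders are Wiberg bond orders in the IAO basis; energies are given in electronic energy at B3LYP-D3(BJ)/def2-SVP in the gas phase, unless something else is named, and a barrier is counted from the complex of the two partners. As to its outline, the path has a single stage.

Near the reactant end the thing to look at is the pair of gaps across which the new bonds are to close, one between carbon atoms and one between nitrogen and carbon. In the calculation, at 5% of the stretch of the path in which the bonds change the electronic energy at B3LYP-D3(BJ)/def2-SVP in the gas phase is 13.6 kcal/mol above the complex of the two partners, with C3-C8 at 2.67 Å (bond order 0.06), N6-C9 at 2.51 Å (0.07).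

The next place of interest is the top of the profile. On its position, the transition state comes at 44% of the stretch of the path in which the bonds change, and judged by how far the bond changes have come, the transition state is early. The same two contacts are the quantities to read there: at 44% of the stretch of the path in which the bonds change the electronic energy at B3LYP-D3(BJ)/def2-SVP in the gas phase is 24.0 kcal/mol above the complex of the two partners, with C3-C8 at 2.27 Å (bond order 0.34), N6-C9 at 2.12 Å (0.39). For the question of the two new bonds, N6-C9 and C3-C8 are about equally far along at the transition state. Their midpoints come beyond the summit: C3-C8 reaches half of its change at 54% of the stretch of the path in which the bonds change, and N6-C9 reaches half of its change at 52% of that stretch.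

The height of the summit is a barrier in electronic energy above the complex of the two partners at B3LYP-D3(BJ)/def2-SVP in the gas phase that comes to 24.0 kcal/mol. A single-point energy on the same geometries yields a barrier in electronic energy above the complex of the two partners at ωB97M-V/def2-TZVP//B3LYP-D3(BJ)/def2-SVP in the gas phase that comes to 26.7 kcal/mol.

What remains is the product end, where the ring is closed and the two contacts have become ring bonds. Their lengths and bond orders, and the energy against the starting complex, are what to read there: at 99% of the stretch of the path in which the bonds change the electronic energy at B3LYP-D3(BJ)/def2-SVP in the gas phase is 6.9 kcal/mol below the complex of the two partners, with C3-C8 at 1.70 Å (bond order 0.89), N6-C9 at 1.58 Å (0.94).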